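A: How high is the barrier for this step?

B: Read the drawing first, then the figures. Here is the step: `[RhH2+:7]<-1<-2(<-[CH:2]([C@H](CC(c3ccc(O)cc3)=[O:6])c3ccc(cc3)O)=[CH2:1]2)(<-[OH:5]C)<-[P:3](c2ccccc2[P:8]1(C)C)(C)C>>[RhH+:7]<-1(<-[P:3](C)(c2ccccc2[P:8]1(C)C)C)(<-[OH:5]C)[C@H:2]([CH3:1])[C@@H](c1ccc(cc1)O)CC(c1ccc(cc1)O)=[O:6]`

A: What sits on the metal?

B: In the starting complex Rh7 holds bis(dimethylphosphino)benzene and methanol. Rh7 also holds H7, another hydride and the alkene C1-C2, side-on. P3 and P8 close a chelate ring through Rh7, and each carries methyl groups. The methanol oxygen carries H5. C2 bears a branched chain with phenol rings and a ketone, whose oxygen is O6. In the end drawing, the former H7 sits on C1, which is now a methyl group, and Rh7 is bonded to C2.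

A: And the step itself?

B: The step is a hydride shift from a cationic rhodium dihydride to the end carbon of a bound alkene. C1-H7 forms while Rh7-H7 and Rh7-C1 turn into an agostic contact. At the start the alkene is already lined up with the bond from Rh7 to H7.

A: Where do the figures come from?

B: OrbMol v2 (a neural network potential) provided the energies and coordinates.

A: What did the forecaster make of the step?

B: The forecaster had a note on the starting form, the drawing and the kind of step, and no number. It reasoned that the small, electron-rich phosphines on their rigid benzene backbone, with one phosphorus probably opposite H7 or the alkene, loosened that bond, and that the alkene needed little reorganisation before an easy slide of H7 onto C1. It kept the metal on C2 and judged the secondary alkyl with its branched chain only moderately strained, as the phosphine methyl groups were small. It thought O6 might keep a hydrogen bond to H5 at both ends, which largely cancelled. It pictured an open site in the product, perhaps eased by an agostic contact from the new methyl group, and took the exchange of a metal-hydride bond and the alkene hold for a carbon-hydrogen bond and a metal-alkyl bond to limit the driving force, leaving a moderately downhill step. It called the barrier small, as cationic hydride insertions were facile, with a fairly early to middling saddle where H7 was still on the metal and already approaching C1.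

A: What did the calculation find?

B: OrbMol v2 was fitted to ωB97M-V/def2-TZVPD; a small network taught at that level on similar steps corrected its electronic energies. The complex is a singly charged cation, treated without a counterion. Gas-phase electronic energy is meant, counted from the starting minimum. The path climbs to a saddle point 2.1 kcal/mol above the start. The path was traced from a single initial conformer. Forms with the ligands rearranged were not computed. The second minimum sits 3.3 kcal/mol below the first, with a barrier of 5.4 kcal/mol for the way back.

A: How did the forecast fare on the energies?

B: The guess of 6.0 kcal/mol for the barrier turned out 3.9 kcal/mol too high. The guess for end minus start, -9.0 kcal/mol, proved 5.7 kcal/mol too low.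

A: What does the moving hydrogen do?

B: Rh7-H7 stands at 1.62 Å at the transition state, against 1.58 Å in the reactant form and 1.84 Å in the product form. On Rh7-H7 in the transition structure the forecaster gave 1.68 Å, which is 0.06 Å too long. Rh7-C1 stands at 2.25 Å in the transition state, against 2.27 Å in the reactant form and 2.32 Å in the product form. In the reactant form C2-C1 is 1.38 Å, at the saddle point 1.42 Å, in the product form 1.49 Å. C1-H7 is 1.19 Å in the product form. The saddle-point length of C1-H7 is left out, as the method fixes it less well. At the end H7 and C1 are held by Rh7 in an agostic contact that is not drawn.

A: And the other atoms around the metal?

B: At the saddle point Rh7-C2 is 2.17 Å, in the product form 2.08 Å. At the saddle point Rh7-P8 reads 2.31 Å; it is 2.35 Å in the reactant form and 2.23 Å in the product form. Rh7-P3 is 2.25 Å in the reactant form, 2.29 Å at the transition state and 2.35 Å in the product form. H5···O6 stays at 1.7 Å throughout.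

A: How far can these figures be trusted?

B: One barrier of the step, forward or back, is near the error of the method. Electronic energies hold no zero-point energy, and a hydrogen moves in this step.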